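In `FC(F)(F)[C:7](=[CH2:5])[CH2:4][O:8][C:1]#[N:6]>>FC(F)(F)[C:7]([CH2:5][N:6]=[C:1]=[O:8])=[CH2:4]` the bond to be made is N6-C5 and the bond to be broken is O8-C4. The step drawn here, read from left to right, is a [3,3]-sigmatropic rearrangement of an allylic cyanate or thiocyanate to an isocyanate or isothiocyanate.

This case concerns a single substrate and a single step. The reactant, `[CH2:5]=[C:7]([CH2:4][O:8][C:1]#[N:6])C(F)(F)F`, is an open-chain allylic cyanate, and the product, `[CH2:4]=[C:7]([CH2:5][N:6]=[C:1]=[O:8])C(F)(F)F`, is an open-chain allylic isocyanate built from the same atoms. In the reactant, O8 links the methylene carbon C4 to the cyanate carbon C1, and C1 is joined to N6 by a triple bond. The allyl part runs from C4 through C7 to the methylene end C5, with a carbon-carbon double bond between C7 and C5. The six reacting atoms thus lie in one unbroken chain, in the sequence C5, C7, C4, O8, C1, N6, and the new bond N6-C5 joins the two ends of that chain. At the saddle point these six atoms form a ring.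

Beside the bond that forms and the bond that breaks, four bonds of the chain change their order. C1-O8 rises to a double bond, and C4-C7 rises to a double bond. C7-C5 drops to a single bond. N6-C1, a triple bond in the reactant, is a double bond in the product. The product therefore has nitrogen on C5, with N6, C1 and O8 in a row joined by two double bonds, and O8 stands at the end of the molecule. The two methylene carbons have exchanged roles: C4 is now the alkene end, and C5 is now the carbon attached to the heteroatom.

The drawings establish this connectivity; how far each bond has changed at a given point on the path they leave open.

As for what the reacting atoms bear, the trifluoromethyl group sits on C7, the central carbon of the allyl part, and so stands next to both C4 and C5. It is drawn unchanged on both sides of the reaction. C4 and C5 each carry two hydrogens and no further substituent. C1 carries O8 and N6 alone.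

Energies are electronic, at B3LYP-D3(BJ)/def2-SVP in the gas phase, counted from the minimum at the reactant end of the path; how far a bond has come means the share made of its change in Wiberg bond order between the path's two ends. The barrier comes to 16.2 kcal/mol, the reaction energy to -31.6 kcal/mol. The saddle point in numbers: N6-C5 2.33 Å (bond order 0.22) and O8-C4 1.96 Å (bond order 0.40). The 162 steps of its class, computed alike, have a median of 38% for how far the two forming and breaking bonds have come at the saddle point, and eight of ten lie between 34% and 41%; here it is 38% on the mean: this step lies inside that span. Up to a reaction energy of -29.8 kcal/mol, their median, these steps make up the more downhill half, with saddle points at a median of 36%; the other half at 40%: in this class the bonds have come less far at the saddle points of the more downhill steps; this step is of the more downhill half. The 87 classes computed alike, cut in three by their median reaction energies: in the most downhill third (-107.9 kcal/mol to -31.5 kcal/mol) the classes' saddle points lie at a median of 27%, in the middle third at 39%, in the third at the uphill end (-9.5 kcal/mol to +39.7 kcal/mol) at 51%; this step's class, at -29.8 kcal/mol, is of the middle third; for related steps textbooks know this direction, the more downhill the earlier the saddle point, as the Hammond postulate.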